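The forecaster could see the structures, the bonds that change, the level, the medium and the question asked. It could see no number of the calculation.

The step as drawn: `Fc1ccc([N:8]=[N+:1]=[N-:6])cc1.C[C:7]([N+](=O)[O-])=[CH2:2]>>C[C@@:7]1([N+](=O)[O-])[N:6]=[N:1][N:8](c2ccc(F)cc2)[CH2:2]1`.

As drawn, from left to right, this step is a 1,3-dipolar cycloaddition of an azide to an alkene.

Partner A is `[N-:6]=[N+:1]=[N:8]c1ccc(F)cc1`, which bears N1, N6 and N8, and partner B is `[CH2:2]=[C:7](C)[N+](=O)[O-]`, which bears C2 and C7.

Reading the drawing: N8 carries the fluorophenyl ring, N6 is the terminal nitrogen and N1 sits between them. C7 carries the methyl and nitro groups, and C2 is the methylene end. N8-C2 and N6-C7 form. C2-C7 drops to a single bond, and N8-N1 drops to a single bond. The product ring has five atoms: N6, N1, N8, C2 and C7.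

The forecaster reasoned that the nitro group would make the alkene strongly electron poor. It reasoned that the azide's filled orbital would then pair with the alkene's empty orbital, and that this empty orbital would be largest on C2. The forecaster mistook N6 for the nucleophilic end, which in an azide is the substituted nitrogen, here N8, and so argued that N6 should attach to C2, and N8 should attach to C7. The drawn pairing would, on that mistaken premise, be the electronically less favoured one, and it would also put N6 on the carbon that already bears two groups. So the forecaster expected a barrier somewhat above the typical one for so activated an alkene.

For the geometry it expected two unequal forming bonds. It reasoned that N8 should reach the open methylene end C2 more readily, and that this bond would be the shorter. It expected N6-C7 to stay clearly longer at the carbon flanked by the methyl and nitro groups. The forecaster concluded that the transition state would be early, given this inequality and the energy that forming two sigma bonds should release.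

Now the calculation, starting with the energies. Barriers are counted from the separated molecules; unless something else is named they are given in electronic energy, in the gas phase, at ωB97M-V/def2-TZVP//B3LYP-D3(BJ)/def2-SVP. Over the whole step the calculation gives a -29.5 kcal/mol reaction energy in electronic energy between the separate, relaxed molecules of the two sides at ωB97M-V/def2-TZVP//B3LYP-D3(BJ)/def2-SVP in the gas phase. For the climb itself, keeping the structures of the saddle point and of the minima on both sides as B3LYP-D3(BJ)/def2-SVP gave them, the barrier in electronic energy above the separated molecules in the gas phase is 11.3 kcal/mol at B3LYP-D3(BJ)/def2-SVP, 17.7 kcal/mol at B3LYP/6-31G(d), 18.8 kcal/mol at M06-2X/def2-TZVP, 10.9 kcal/mol at PBE0-D3(BJ)/def2-SVP and 16.2 kcal/mol at ωB97M-V/def2-TZVP. The blind forecast of 19.0 kcal/mol for the barrier in electronic energy above the separated molecules at ωB97M-V/def2-TZVP//B3LYP-D3(BJ)/def2-SVP in the gas phase came out 2.8 kcal/mol too high.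

Shape change has its price, with 22.1 kcal/mol of electronic energy to distort partner A into its transition-state shape at B3LYP-D3(BJ)/def2-SVP in the gas phase and 9.1 kcal/mol of electronic energy to distort partner B into its transition-state shape at B3LYP-D3(BJ)/def2-SVP in the gas phase. The contact between the partners brings an electronic interaction energy of -19.8 kcal/mol between the two distorted partners at the transition state at B3LYP-D3(BJ)/def2-SVP in the gas phase.

On to the geometry of the saddle point. The optimised structure has a single imaginary frequency of 425i cm-1, and the path has a single stage. N8-C2 makes up 51% of the stretching of the two forming bonds in the imaginary mode, and N6-C7 makes up 49% of the stretching of the two forming bonds in the imaginary mode.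

At the methylene end the structure has N8-C2 measuring 2.04 Å at the transition state. The forecast of 2.12 Å for N8-C2 came out 0.08 Å too long, which counts as a hit.

At the carbon bearing the nitro group the structure has N6-C7 measuring 2.20 Å. The forecast of 2.42 Å for N6-C7 came out 0.22 Å too long.

The finished ring has N8-C2 measuring 1.46 Å at the product end of the path and N6-C7 measuring 1.49 Å.

Charges are IAO charges and bond orders are Wiberg bond orders in the IAO basis, at B3LYP-D3(BJ)/def2-SVP. On the question of progress, the saddle point has an N8-C2 bond order of 0.40 at the transition state and an N6-C7 bond order of 0.31. N8-C2 has covered 41% of the way to its product bond order, and N6-C7 has covered 32% of the way to its product bond order. The two forming bonds have made 36% of their change in bond order on average. Position on the path: the blind forecast that the transition state would be early holds: the saddle point is early.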